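The bonds that have to change can be read from `C([CH:1]=[CH2:6])Oc1c(C(=O)n2cncc2)cc(c[c:3]1)-c1c(cc(F)cc1)F>>c1n(cnc1)C(c1c2[c:3](cc(-c3c(F)cc(F)cc3)c1)[CH2:6][CH:1]CO2)=O`: C6-C3 forms, and C6-C1 becomes a single bond. Nothing is drawn as breaking. In kind, the step is a six-membered ring closure by an aryl radical on an allyl group.

What sits on or beside the reacting atoms? C3 is the ring carbon that carries the unpaired electron in the reactant, and it stands next to the ring carbon bearing the oxygen of the allyl group. C6 is the terminal methylene of that allyl group. C1 is its inner alkene carbon, joined through a methylene to the oxygen. The carbonyl group bearing the imidazole stands on the far side of the oxygen-bearing carbon, and one ring carbon separates C3 from the carbon carrying the difluorophenyl ring. In the product, the unpaired electron stands on C1.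

What has to be known next? How close are C6 and C3 at the saddle point, and how much has the alkene bond stretched there? The calculation locates a C6-C3 distance of 2.33 Å at the saddle, alongside a C6-C1 distance of 1.34 Å at the transition state. To judge that second distance, the sceptic needs its two reference values. One of them is a C6-C1 distance of 1.32 Å at the start of the path. The other side of the step has a C6-C1 distance of 1.48 Å at the product end of the path and a C6-C3 distance of 1.51 Å at the product end of the path.

Only the energies remain to be asked about: how high is the barrier, and where does the step finish? For the energies, gas-phase electronic energy is meant, measured from the reactant-side minimum. Energies and geometries come from a neural network potential named OrbMol v2. The climb comes out as a barrier of 6.7 kcal/mol. For the whole step, the calculation shows a reaction energy of -38.8 kcal/mol from start to end of the path. The barrier is that of one initial conformer. The potential imitates ωB97M-V with def2-TZVPD.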